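In `C[C:7](F)=[C:5]=O.CCC[CH:8]=[O:2]>>CCC[C@H:8]1[C@@:7](C)(F)[C:5](=O)[O:2]1` two bonds have to be made, C7-C8 from the end carbon of the ketene to the aldehyde carbon and C5-O2 from its central carbon to the aldehyde oxygen, while C7-C5 and C8-O2 each drops to a single bond. One reactant is a ketene, methylfluoroketene, a chain of two carbons and an oxygen joined by two adjacent double bonds. Its central carbon C5 is doubly bonded to the unlabelled oxygen on one side and to the end carbon C7 on the other, and C7 bears a methyl group and a fluorine atom. The other reactant is butanal, an aldehyde whose carbonyl carbon C8 bears a hydrogen atom and a propyl chain and is doubly bonded to the carbonyl oxygen O2. The product holds a four-membered ring of C5, C7, C8 and O2. In this ring C5 is a carbonyl carbon bearing O2 and C7, and C7 and C8 are stereocentres, each with four different substituents in the configuration drawn. This reaction's class has a card (a summary in numbers, counted over reactions of one class), which rests on 43 reactions of our own computing; each is, as drawn, a [2+2] cycloaddition of a ketene with a carbonyl compound to a beta-lactone; all of them pair dichloroketene, or a ketene with a methyl group and a further group on its end carbon, with an aliphatic aldehyde. Electronic energies throughout, at ωB97M-V/def2-TZVP//B3LYP-D3(BJ)/def2-SVP in the gas phase; barriers are measured from the separated molecules. The card's median barrier is 20.5 kcal/mol, and eight of ten of its barriers lie between 14.8 kcal/mol and 26.1 kcal/mol. How far the median of the others carries as an estimate, the members show: left out in turn and given it, they are missed by 3.4 kcal/mol on the mean; for 37% of them it lies within two kcal/mol. For this reaction, left out of the count, the card says 20.5 kcal/mol. The calculation on this reaction itself puts the barrier at 17.6 kcal/mol. Among the card's barriers this one lies inside the span that holds eight of ten. At 2.9 kcal/mol too high, the estimate's miss is about as large as the card's mean error of 3.4 kcal/mol. At the saddle point, for C7-C8 the card's middle eight tenths run from 2.11 Å to 2.60 Å, the card's estimate is 2.39 Å, the calculated length 2.59 Å; for C5-O2 the card's middle eight tenths run from 1.58 Å to 2.08 Å, the card's estimate is 1.86 Å, the calculated length 1.61 Å.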